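Start with what hangs on the ring in `N#C[C@@H:1]1[C:5](=O)[CH:2]=[C:8]1c1ccccc1>>N#C/[CH:1]=[C:8](/c1ccccc1)[CH:2]=[C:5]=O`. C1 carries the cyano group and one hydrogen, and it is the one stereocentre of the starting material. C5 is the ketone carbon, with nothing on it beyond its oxygen and its two ring neighbours. C2 carries a single hydrogen. C8 carries the phenyl group and is joined to C2 by the ring's double bond. The ring has four carbons. That puts the cyano group on one neighbour of the ketone carbon, the hydrogen-bearing alkene carbon on the other, and the phenyl group on the carbon joined to both of those neighbours.

Now compare the two sides. Nothing is added and nothing leaves, so left and right are isomers. C5-C1 breaks, and it is the one bond that goes outright, so the ring opens. C8-C1 rises to a double bond, C2-C8 drops to a single bond, and C5-C2 rises to a double bond. The right side is therefore an open chain. It runs from C1, with its cyano group and hydrogen, through C8 with its phenyl group and C2 with its hydrogen, to C5, which keeps its oxygen and closes the chain as a ketene. C1 is a stereocentre on the left only. The new alkene is drawn with the cyano group on the same side as the ketene arm and opposite the phenyl group.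

Each number in a solvent rests on single points at the gas-phase geometries, in electronic energy at B3LYP-D3(BJ)/def2-SVP, and is set against the gas phase; the barrier is counted from the minimum at the reactant end of the path; up to 0.5 kcal/mol counts as about the same. This is one step, from the closed ring to the open chain. The calculation gives the ring opening a barrier of 21.1 kcal/mol in the gas phase. In the conductor-like model acetonitrile lowers the barrier by 0.2 kcal/mol and toluene leaves it unchanged to the tenth of a kcal/mol: both count as about the same as in the gas phase. In SMD acetonitrile raises the barrier by 0.2 kcal/mol and toluene raises it by 0.3 kcal/mol: both count as about the same as in the gas phase. For each solvent the two continuum models, the conductor-like one and SMD, give barriers within 0.5 kcal/mol of each other. The charges are IAO charges. The labelled atoms are the ring carbons as drawn, C1 with the cyano group, C5 the ketone carbon, C2 with its hydrogen and C8 with the phenyl group; C5-C1 breaks, C5-C2 and C8-C1 rise to double bonds, and C2-C8 drops to a single bond. Signs aside, the labelled atoms bear 0.25 e more charge at the transition state than at the reactant end of the path. In every 100 steps computed alike whose labelled atoms bear over 0.10 e more charge, signs aside, at the transition state, acetonitrile in the conductor-like model lowers the barrier in 64, raises it in 16 and leaves it about the same in 20: this step belongs to the 20 with about the same barrier; in SMD acetonitrile leaves this step's barrier about the same.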